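`FC(F)[CH2:8][OH:4].C/[N:5]=[CH:9]/c1ccc(Cl)cc1`

Structures, before anything else. One partner is a small alcohol: C8 carries O4, O4 carries H4, and C8 also carries H8 and a further hydrogen that stays where it is. The carbon next to C8 has two fluorines and one hydrogen on it. The other partner is an imine, with N5 double-bonded to C9. N5 has a methyl group on it, C9 has one hydrogen and a benzene ring, and that ring has a chlorine para to C9.

Written out with labels, the step is `FC(F)[CH2:8][OH:4].C/[N:5]=[CH:9]/c1ccc(Cl)cc1>>FC(F)[CH:8]=[O:4].C[NH:5][CH2:9]c1ccc(Cl)cc1`.

As drawn, from left to right, this step is an uncatalysed transfer of two hydrogens from an alcohol to an imine.

Comparing the two sides, H8 leaves C8 for C9 and H4 leaves O4 for N5. So two bonds form, H8-C9 and H4-N5, and two break, H8-C8 and O4-H4. In the drawing, C8-O4 rises to a double bond and C9-N5 drops to a single bond. No bond to fluorine or chlorine changes in the drawing. Three things to settle for these notes: where the transition state lies, how high it is, and how the four bonds are timed against each other.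

For everything below, here the level is B3LYP-D3(BJ)/def2-SVP in the gas phase, energies are told in electronic energy and a barrier is measured from the complex of the two partners, save where something else is named. Also, charges are IAO charges and bond orders are Wiberg bond orders in the IAO basis.

The atoms to follow are H8 and H4, each with its old and its new partner. 2% of the way along the stretch of the path in which the bonds change, the electronic energy at B3LYP-D3(BJ)/def2-SVP in the gas phase lies 16.5 kcal/mol above the complex of the two partners; H8-C9 measures 1.89 Å (bond order 0.05), H4-N5 measures 1.56 Å (0.18), H8-C8 measures 1.10 Å (0.88), O4-H4 measures 1.00 Å (0.70).

Where does the transition state lie? The transition state comes at 45% of the stretch of the path in which the bonds change. And how high is it? The calculation gives a 34.5 kcal/mol barrier above the complex of the two partners, in electronic energy at B3LYP-D3(BJ)/def2-SVP in the gas phase. Right beside it stands a 39.0 kcal/mol barrier above the complex of the two partners, in electronic energy at ωB97M-V/def2-TZVP//B3LYP-D3(BJ)/def2-SVP in the gas phase.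

Going by the bond orders, is this transition state early or late? Early or late is judged here by the bond orders: on average the four forming and breaking bonds have come 58% of their way at the transition state (early under 40%, late over 60%), which makes it central; the place on the way, in per cent of the stretch, is a second measure.

Do the bonds change together or one after the other? Along the path H4-N5 changes before H8-C9, and along the path O4-H4 changes before H8-C8. Now each hydrogen in turn. For H4, O4-H4 is half changed at 28% of the stretch of the path in which the bonds change, and H4-N5 is half changed at 28% of that stretch. For H8, H8-C8 is half changed at 50% of that stretch, and H8-C9 is half changed at 52% of that stretch.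

Which bonds have come further at the transition state itself? H4-N5 is further along than H8-C9 at the transition state, and at the transition state, H8-C8 is less advanced than O4-H4. The path runs in one stage.

Now to C9 and N5, the atoms that take up H8 and H4. 100% of the way along the stretch of the path in which the bonds change, the electronic energy at B3LYP-D3(BJ)/def2-SVP in the gas phase lies 19.0 kcal/mol above the complex of the two partners; H8-C9 measures 1.13 Å (bond order 0.85), H4-N5 measures 1.02 Å (0.87), H8-C8 measures 1.97 Å (0.06), O4-H4 measures 1.88 Å (0.04).

The path goes on beyond the point at 100% of that stretch: the energy there is still 7.2 kcal/mol above the minimum at the product end of the path. The step carries an 11.8 kcal/mol reaction energy between the minima at the two ends of the path, in electronic energy at B3LYP-D3(BJ)/def2-SVP in the gas phase.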